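Start at the reactant end of the path, before any bond has started to change. The whole step, as drawn, is `C/[C:6]([N:8]=[N+:1]=[N-:5])=[N:3]\C1CCCC1>>C[c:6]1[n:8][n:1][n:5][n:3]1C1CCCC1`. As drawn, from left to right, this step is an azide-tetrazole ring closure.

What is the starting molecule? It is `C/[C:6]([N:8]=[N+:1]=[N-:5])=[N:3]\C1CCCC1`, an open chain of atoms with a cyclopentyl group at one end. The azide group is the run of three nitrogens N8, N1 and N5, and N8 is attached to C6. The formal positive charge stands on N1 and the formal negative charge on N5, the terminal nitrogen. C6 has three neighbours: N8, a methyl group, and N3, to which it is drawn with a double bond.

What is the product? It is `Cc1nnnn1C1CCCC1`, and it carries no formal charges. Its new ring, as drawn, has five members: four nitrogens and one carbon.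

Which atoms meet? N3 and N5 stand at the two ends of the chain that runs through C6, N8 and N1, so a bond between them closes the ring. N3-N5 is the new bond, and it is the one bond that forms. No bond breaks: each connection of the chain is still there in the product.

What happens to the bonds already present? Write the ring of the product with alternating single and double bonds. In that form, C6-N8 rises to a double bond, and N3-C6 and N1-N8 each drop to a single bond. N1-N5, drawn double in the azide group, stands in the ring as a bond between two nitrogens.

What do the reacting atoms bear? N3 carries the cyclopentyl group, a saturated carbon ring bound through one of its carbons, and it keeps this group from end to end of the step. That group therefore sits directly on one of the two atoms of the new bond. C6 carries the methyl group, also from end to end, and C6 is the neighbour of N3. In the product these two groups stand on adjacent ring atoms. N8, N1 and N5 carry no group and no hydrogen, in the reactant or in the product.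

A bond's progress is the share made of its change in Wiberg bond order from end to end of the path; the energies, electronic, in the gas phase, at B3LYP-D3(BJ)/def2-SVP, count from the minimum at the reactant end of the path. This step's barrier is 12.8 kcal/mol and its reaction energy -17.6 kcal/mol. The saddle point has N3-N5 at 2.19 Å (bond order 0.32). At the saddle point the forming bond has come 23% of its way; its class, 382 steps computed alike, has a median of 36%, with eight of ten from 23% to 39%: this step lies at the lower edge of that span, within a point of its end. Cut in two at their median reaction energy, +0.9 kcal/mol, these steps part so: the half with the lower reaction energies has its saddle points at a median of 25%, the other half at 38%: in this class the bonds have come less far at the saddle points of the steps with the lower reaction energies; this step is of the half with the lower reaction energies. Taken class by class, 87 classes computed alike: the classes' saddle points lie at a median of 27% in the third with the most downhill median reaction energies (-107.9 kcal/mol to -31.5 kcal/mol), 39% in the middle third, 51% in the third at the uphill end (-9.5 kcal/mol to +39.7 kcal/mol); this step's class, at +0.9 kcal/mol, belongs to the last third; for related steps textbooks know this direction, the more downhill the earlier the saddle point, as the Hammond postulate. On a next step of this step's class allow for 13 points to either side of the class's median: eight of ten or more of its steps lie within that; less far the lower that next step's reaction energy. At the more reliable ωB97M-V/def2-TZVP the median reaction energy for this step's class would be about -5 kcal/mol in place of +0.9 kcal/mol, so over half of the steps counted for it are downhill, not uphill.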